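`CNC(=O)N(C[CH:8]=[CH2:4])c1nc(NC(=O)NS(=O)(=O)c2sc(c(c2)C)CCOC)cc(SC)[c:2]1`

The bonds at stake lie between C4, C2 and C8, and I read them off the drawing: `CNC(=O)N(C[CH:8]=[CH2:4])c1nc(NC(=O)NS(=O)(=O)c2sc(c(c2)C)CCOC)cc(SC)[c:2]1>>N(C(=O)Nc1nc2[c:2](c(SC)c1)[CH2:4][CH:8]CN2C(NC)=O)S(=O)(c1sc(c(c1)C)CCOC)=O`. As drawn, the step is an attack of an aryl radical on an allyl group that makes a six-membered ring. C4-C2 forms. C4-C8 drops to a single bond. Nothing in the drawing breaks outright.

Now the neighbours. C2 is a ring carbon of the pyridine, and in the reactant it carries the unpaired electron. One neighbour of C2 bears the methylthio group. The other bears the urea nitrogen, and that nitrogen holds the allyl group. C4 is the methylene end of that allyl group. C8 is bonded to C4 and to the methylene on that nitrogen. In the product the unpaired electron stands on C8.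

My questions are plain. How close does C4 come to C2 in the transition structure? How much has the double bond changed there? How high is the barrier? Where does the step finish?

I take the double bond as drawn, and the calculation returns C4-C8 of length 1.32 Å at the path's reactant end. For the saddle point, I read C4-C2 measuring 2.32 Å at the saddle point, with C4-C8 at 1.34 Å in the transition state. For the closed ring, the computed structure has C4-C2 at 1.51 Å at the product end, with C4-C8 at 1.48 Å at the product end.

Now the energies. For these, the scale is gas-phase electronic energy, from the starting minimum. Behind both geometries and energies stands OrbMol v2, which is a neural network potential. I ask for the climb, and the computation finds a 5.7 kcal/mol barrier. For the whole step, I note a reaction energy that comes to -40.2 kcal/mol from start to end of the path. The path started from one starting conformer. The potential aims to copy ωB97M-V/def2-TZVPD.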